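`C/[N:8]=[N+:3](\C)[N-:2]c1c(F)c(F)c(F)c(F)c1F.Cl[C:7]#[CH:9]>>C[N:8]1[N:3](C)[N:2](c2c(F)c(F)c(F)c(F)c2F)[C:7](Cl)=[CH:9]1`

`C/[N:8]=[N+:3](\C)[N-:2]c1cccc(F)c1.Cl[C:7]#[CH:9]>>C[N:8]1[N:3](C)[N:2](c2cccc(F)c2)[C:7](Cl)=[CH:9]1`

The two reactions drawn here belong to one class: read from left to right, each is a 1,3-dipolar cycloaddition of an azimine to an alkyne.

The single change between the two drawings is the group on N2: the pentafluorophenyl member has a pentafluorophenyl ring there, and the 3-fluorophenyl member has a 3-fluorophenyl ring. In the pentafluorophenyl ring, all five ring hydrogens are replaced by fluorine. The 3-fluorophenyl ring has one fluorine, at the meta position.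

The rest is common to both members. The azimine is a chain of three nitrogens: N8, N3 and N2. N8 carries a methyl group and is double-bonded to N3. N3 carries the second methyl group and the formal positive charge. N2 carries the formal negative charge and the aryl ring. The partner is chloroethyne, with chlorine on C7, hydrogen on C9 and a triple bond between those two carbons.

Two bonds form: N8-C9 and N2-C7. Each end of the nitrogen chain picks up one alkyne carbon. No bond breaks as drawn: N8-N3 drops to a single bond, and C7-C9 drops to a double bond. The changed group sits directly on N2, one end of a new bond, and its fluorines stand on the ring beyond that atom.

Each product is a neutral ring of five atoms, N8, N3, N2, C7 and C9, with the three nitrogens in a row. Methyl groups remain on N8 and N3, chlorine on C7 and hydrogen on C9, and each member's own ring remains on N2.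

The numbers compared are electronic energies at B3LYP-D3(BJ)/def2-SVP; for either member a barrier is the height above the separated molecules; the energies in both media rest on the geometries optimised in the gas phase; a gap is called only where it is larger than 1.0 kcal/mol.

The pentafluorophenyl member's barrier stands at 12.5 kcal/mol and the 3-fluorophenyl member's at 11.7 kcal/mol in the gas phase, a gap of 0.8 kcal/mol: too close to call.

The barriers in a conductor-like polarizable continuum model of toluene are 13.9 kcal/mol for the pentafluorophenyl member and 12.7 kcal/mol for the 3-fluorophenyl member; the gap is 1.2 kcal/mol, and the lower barrier is the 3-fluorophenyl member's.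

From the gas phase to the conductor-like model of toluene the pentafluorophenyl member's barrier moves by +1.4 kcal/mol and the 3-fluorophenyl member's by +1.0 kcal/mol; the 3-fluorophenyl member's barrier less the pentafluorophenyl member's makes a gap of -0.8 kcal/mol before the change and of -1.2 kcal/mol after, a move of 0.4 kcal/mol.

Among 532 counted pairs that 359 reactions of the class form, barriers move by 2.0 kcal/mol in the median, gaps by 0.6 kcal/mol, each taken without its sign; in eight of ten pairs the gap moves by 1.2 kcal/mol at most; among the 355 pairs with a called gap in the gas phase the order is the same in the conductor-like model of toluene for 325, the other way round for 2 and too close to call for 28; this pair is among those counted.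

Should a further pair of this class come up, the gap in the gas phase stands for the gap in the conductor-like model of toluene, give or take 1.2 kcal/mol in eight cases of ten; a single barrier is another matter: its median move, 2.0 kcal/mol, is at least twice the gap's, 0.6 kcal/mol; these numbers are on the change of medium alone, not on how true the continuum model is.

This pair's own move of the gap, 0.4 kcal/mol, lies within the 1.2 kcal/mol of eight in ten; and an order that cannot be called in the gas phase is called in the conductor-like model of toluene: the lower barrier is the 3-fluorophenyl member's.

How often such an estimate holds was counted on some computed cases of the class; for further cases it may hold less often.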